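Which bonds are made and broken in `[CH2:4]=[CH2:9].[H]/N=[C:3](/N)[C:2](=O)CC>>[H]/N=[C:3](/N)[CH2:4][CH2:9][C:2](=O)CC`, and what barrier does this step have? Two bonds form, C9-C2 and C4-C3; one breaks, C2-C3; and C9-C4 drops to a single bond. What is called its class here: steps of two public data sets, computed anew, whose bonds form, break and change in order between the same elements and in the same pattern as this one's. The molecule that supplies C4 and C9 is ethene: both carbons are methylene ends, joined by a double bond, and each bears two hydrogens and nothing else. The other molecule is an open chain in which a ketone carbon, C2, is joined by a single bond to C3. C2 carries a double-bonded oxygen and an ethyl group besides C3. C3 carries two nitrogens besides C2: an imine nitrogen, double-bonded and bearing one hydrogen, and an amino nitrogen, single-bonded and bearing two. Neither molecule has a ring or a formal charge as drawn. All four reacting atoms are carbons, two from each molecule, so each new bond joins a carbon of ethene to a carbon of the chain. At the saddle point C2, C3, C4 and C9 form a ring of four atoms. The product is again an open chain, and what is new in it is a two-carbon link between C3 and C2. C3 now bears C4 along with its two nitrogens; C2 now bears C9 along with its oxygen and ethyl group; and C4 and C9 are methylene groups joined by a single bond. Both barriers are electronic energies in the gas phase, counted from the separated molecules, on geometries from B3LYP-D3(BJ)/def2-SVP. +1.1 kcal/mol: by so much this step's barrier moves from M06-2X/def2-TZVP, 61.4 kcal/mol, to ωB97M-V/def2-TZVP, 62.5 kcal/mol. Its class, 189 steps computed alike, has a median of +0.1 kcal/mol for that change, with eight of ten from -1.0 kcal/mol to +1.5 kcal/mol: this step lies inside that span. A small median move, +0.1 kcal/mol: what counts on a next step of this class computed alike is the allowance, 1.4 kcal/mol around the barrier at M06-2X/def2-TZVP with the median added: it held in eight of ten or more of these steps. On this step itself 61.4 kcal/mol with the median added gives 61.5 kcal/mol, 1.0 kcal/mol from the 62.5 kcal/mol at ωB97M-V/def2-TZVP: within that allowance; taken as it is, the barrier at M06-2X/def2-TZVP misses that at ωB97M-V/def2-TZVP by 1.1 kcal/mol; this step is one of the 189 steps counted.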